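`Fc1cc(F)cc([C:6]2=[CH:2][C@@H:5]3O[C@H:3]2[CH:8]=[CH:4]3)c1`

What does exchanging the 3,5-difluorophenyl group on C6 for an ethoxy group do to the barrier for loss of acetylene from this oxygen-bridged bicycle, and what does it do to the transition state? The varied group sits on C6, which is doubly bonded to C2 and singly bonded to the bridgehead C3. C6 keeps all its neighbours as drawn, but C3 is an atom that loses a bond. Oxygen links C3 and C5, and C8 and C4 form the second carbon bridge. The two reactants are `Fc1cc(F)cc([C:6]2=[CH:2][C@H:5]3[CH:4]=[CH:8][C@@H:3]2O3)c1` and `CCO[C:6]1=[CH:2][C@H:5]2[CH:4]=[CH:8][C@@H:3]1O2`. C5-C4 and C3-C8 break, C8 and C4 leave as acetylene, and the remaining ring becomes the furan.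

The forecaster expected the ethoxy group to stabilise the starting material more than the transition state through its conjugation with the C6 to C2 double bond. The 3,5-difluorophenyl group should conjugate weakly with the alkene of the reactant and should conjugate more effectively with the extended pi system of the transition state. The forecaster reasoned that the gap should stay narrow because neither group touches the breaking bonds directly. The forecaster concluded that the 3,5-difluorophenyl member would have the lower barrier.

Barriers are counted from the reactant at its lowest located minimum; unless something else is named they are given in electronic energy, in the gas phase, at ωB97M-V/def2-TZVP//B3LYP-D3(BJ)/def2-SVP. The blind forecast that the 3,5-difluorophenyl member would have the lower barrier holds: the barrier in electronic energy above the reactant at its lowest located minimum at ωB97M-V/def2-TZVP//B3LYP-D3(BJ)/def2-SVP in the gas phase for the ethoxy member, 45.0 kcal/mol, is higher than that for the 3,5-difluorophenyl member, 41.6 kcal/mol. The barrier in electronic energy above the reactant at its lowest located minimum at ωB97M-V/def2-TZVP//B3LYP-D3(BJ)/def2-SVP in the gas phase of the ethoxy member lies 3.4 kcal/mol above that of the 3,5-difluorophenyl member. On the size of this gap, the blind forecast of 1.5 kcal/mol for the gap by which the 3,5-difluorophenyl member would lie below the other, both barriers taken in electronic energy above the reactant at its lowest located minimum at ωB97M-V/def2-TZVP//B3LYP-D3(BJ)/def2-SVP in the gas phase, came out 1.9 kcal/mol too small, which counts as a hit.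

Now to the transition states, beginning with the two breaking bonds. By bond order is meant the Wiberg bond order in the IAO basis, by charge the IAO charge, at B3LYP-D3(BJ)/def2-SVP. The two members are about the same in the mean share of their change in bond order that the two breaking bonds have made, the charge on C5, the charge on C8, the charge on C4 and the synchronicity, all at the transition state. Within the ethoxy member, C5-C4 and C3-C8 are about equally far along at the transition state of the ethoxy member.

The varied group stands next to C3, the atom to look at now. At this bridgehead, the charge on C3 at the transition state of the 3,5-difluorophenyl member, 0.06 e, is more positive than that at the transition state of the ethoxy member, 0.02 e.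

Where does each step end? The reaction energy in electronic energy between the separate, relaxed molecules of the two sides at ωB97M-V/def2-TZVP//B3LYP-D3(BJ)/def2-SVP in the gas phase for the 3,5-difluorophenyl member, 16.2 kcal/mol, is lower than that for the ethoxy member, 20.1 kcal/mol.

How far does the effect hang on the method? The barrier in electronic energy above the reactant at its lowest located minimum at B3LYP-D3(BJ)/def2-SVP in the gas phase for the ethoxy member, 39.5 kcal/mol, is higher than that for the 3,5-difluorophenyl member, 36.8 kcal/mol.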